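Trust nothing here beyond the drawing, and start from it: `[N-:6]=[N+:1]=[O:3].CC(C)C[CH:7]=[CH2:2]>>CC(C)C[C@@H:7]1[N:6]=[N:1][O:3][CH2:2]1`. A drawing gives connections and nothing else, so read those with care. Take the alkene. C2 is a methylene end with two hydrogens and no other group. C7 carries one hydrogen and the isobutyl group, whose own methylene stands directly on C7 and whose branching carbon is the next one along the chain. The other partner has no substituent at all: three atoms in a chain, N6, N1 and O3, with N1 in the middle, a negative formal charge on N6 and a positive one on N1.

As drawn, from left to right, this step is a 1,3-dipolar cycloaddition of nitrous oxide to an alkene.

Now the product as drawn. Two bonds form, O3-C2 and N6-C7. O3 goes to the bare methylene end, and N6 goes to the carbon with the isobutyl group. The drawn product holds a five-membered ring. C2-C7 drops to a single bond. O3-N1 drops to a single bond. Both formal charges have gone from the drawing. C7 now carries four different groups: a hydrogen, the isobutyl group, N6 and C2.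

Drawings carry no energies, so the terms come next. Here the level is B3LYP-D3(BJ)/def2-SVP in the gas phase, energies are told in electronic energy and a barrier is measured from the complex of the two partners, save where something else is named. The bond orders are of Wiberg's kind, in the IAO basis.

How far apart do O3 and C2 stand, and N6 and C7, toward the reactant end, and at what energy? The point at 5% of the stretch of the path in which the bonds change has an electronic energy at B3LYP-D3(BJ)/def2-SVP in the gas phase of 15.1 kcal/mol above the complex of the two partners, with 2.44 Å for O3-C2 (bond order 0.06), 2.43 Å for N6-C7 (0.07).

Where does the transition state lie? The transition state comes at 47% of the stretch of the path in which the bonds change. And how far have the bond changes come there? Judged by how far the bond changes have come at the transition state, 41% on average (under 40% early, over 60% late), the transition state is central; the per cent of the stretch says where it lies on the way, which is another measure. What do O3-C2 and N6-C7 look like at that spot? The point at 47% of the stretch of the path in which the bonds change has an electronic energy at B3LYP-D3(BJ)/def2-SVP in the gas phase of 27.0 kcal/mol above the complex of the two partners, with 2.06 Å for O3-C2 (bond order 0.36), 2.02 Å for N6-C7 (0.43).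

How high is that transition state, and does the answer survive a second level? The climb comes out as a 27.0 kcal/mol barrier above the complex of the two partners, in electronic energy at B3LYP-D3(BJ)/def2-SVP in the gas phase. Beside it stands a 31.1 kcal/mol barrier above the complex of the two partners, in electronic energy at ωB97M-V/def2-TZVP//B3LYP-D3(BJ)/def2-SVP in the gas phase. The path has a single stage.

On the far side of the transition state, how long are O3-C2 and N6-C7? The point at 73% of the stretch of the path in which the bonds change has an electronic energy at B3LYP-D3(BJ)/def2-SVP in the gas phase of 18.3 kcal/mol above the complex of the two partners, with 1.81 Å for O3-C2 (bond order 0.66), 1.76 Å for N6-C7 (0.75).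

The path goes on beyond the point at 73% of that stretch: the energy there is still 22.3 kcal/mol above the minimum at the product end of the path. The calculation gives a reaction energy of -4.0 kcal/mol between the minima at the two ends of the path, in electronic energy at B3LYP-D3(BJ)/def2-SVP in the gas phase.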